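`C[BH-:8](C)[O+:2]=[C:9](c1ccco1)C1CC1`

A: Start with the left side as drawn. B8 carries two methyl groups and H8, and it has a formal negative charge. O2 is bonded to B8, has a formal positive charge and is double-bonded to C9. C9 bears a furan ring and a cyclopropyl ring.

B: Give me both sides, then.

A: `C[BH-:8](C)[O+:2]=[C:9](c1ccco1)C1CC1>>C[B:8](C)[O:2][C@H:9](c1ccco1)C1CC1`

B: What kind of step is that?

A: As drawn, from left to right, this step is a hydride shift from boron to carbon in the Lewis adduct of a borane and a carbonyl compound.

B: Stay with the drawing and name the changes.

A: H8-C9 forms and B8-H8 breaks. C9-O2 drops to a single bond. O2 stays bonded to B8 and to C9 on both sides.

B: Count the neighbours at the two atoms that exchange H8.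

A: B8 has four on the left: two methyl carbons, H8 and O2. On the right it has three. C9 has three on the left: O2 and one ring carbon from each ring. On the right H8 makes it four, and C9 is drawn as a stereocentre there.

B: Now the formal charges and the rings.

A: The right side carries no formal charge on B8 or O2. The furan ring has five ring atoms, the cyclopropyl ring three. Both rings are drawn alike on the two sides.

B: That leaves the numbers. What is our footing?

A: Here the level is B3LYP-D3(BJ)/def2-SVP in the gas phase, energies are told in electronic energy and a barrier is measured from the minimum at the reactant end of the path, save where something else is named; bond orders are Wiberg bond orders in the IAO basis.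

B: Take H8, between B8 and C9. Where does it stand at the opening of the stretch in which the bonds change?

A: 1% into the stretch of the path in which the bonds change, the electronic energy at B3LYP-D3(BJ)/def2-SVP in the gas phase stands at 12.6 kcal/mol above the minimum at the reactant end of the path; H8-C9 is 2.12 Å long (bond order 0.04), B8-H8 is 1.24 Å long (0.87).

B: Where does the transition state lie?

A: The transition state lies at 25% of the stretch of the path in which the bonds change.

B: How high is it?

A: The climb comes to a barrier of 13.9 kcal/mol in electronic energy above the minimum at the reactant end of the path at B3LYP-D3(BJ)/def2-SVP in the gas phase. Beside it stands a barrier of 12.2 kcal/mol in electronic energy above the minimum at the reactant end of the path at ωB97M-V/def2-TZVP//B3LYP-D3(BJ)/def2-SVP in the gas phase.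

B: Early or late, going by the bond orders?

A: Early or late is judged here by the bond orders: on average the two forming and breaking bonds have come 20% of their way at the transition state (early under 40%, late over 60%), which makes it early; the place on the way, in per cent of the stretch, is a second measure.

B: Now look at H8-C9 and B8-H8 on the far side of the transition state. Where do they stand?

A: 72% into the stretch of the path in which the bonds change, the electronic energy at B3LYP-D3(BJ)/def2-SVP in the gas phase stands at 5.4 kcal/mol below the minimum at the reactant end of the path; H8-C9 is 1.14 Å long (bond order 0.78), B8-H8 is 1.76 Å long (0.10). The path goes on beyond the point at 72% of that stretch: the energy there is still 27.7 kcal/mol above the minimum at the product end of the path. The step has a reaction energy of -33.1 kcal/mol in electronic energy between the minima at the two ends of the path at B3LYP-D3(BJ)/def2-SVP in the gas phase.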